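In `N[C:6]1=[C:5](O)[C:3](=[O:9])[CH2:4]O1` the five-membered ring holds one oxygen. C6 carries the amino group and is bonded to that ring oxygen; its neighbour C5 carries the hydroxyl group. C3 is the carbonyl carbon, doubly bonded to O9, and it stands between C5 and the methylene carbon C4, which is the ring oxygen's other neighbour.

Which bonds must change to reach `N[C:6]1([C:5](O)=[C:3]=[O:9])O[CH2:4]1`? C4-C3 breaks and C4-C6 forms. The methylene carbon keeps its bond to the ring oxygen, and the product has a three-membered ring of C6, C4 and that oxygen. C6-C5 drops to a single bond, and C5-C3 rises to a double bond. The chain of C5, C3 and O9 now hangs from C6 as a side arm.

What do the reacting atoms look like at the saddle point? There C3, C4, C5 and C6 form a ring of four atoms. The saddle point and the minima on both sides were optimised at B3LYP-D3(BJ)/def2-SVP; each other level is a single point on those structures.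

How high is the climb, and how far does the number move when the level is changed? A convention comes before the answer: energies are given in electronic energy at B3LYP-D3(BJ)/def2-SVP in the gas phase, unless something else is named, and a barrier is counted from the minimum at the reactant end of the path.

For the migration of C4, the calculation finds that the barrier in electronic energy above the minimum at the reactant end of the path in the gas phase, always with the saddle point and the minima on both sides as optimised at B3LYP-D3(BJ)/def2-SVP, comes to 79.4 kcal/mol at B3LYP-D3(BJ)/def2-SVP, 79.3 kcal/mol at B3LYP/def2-SVP and 78.9 kcal/mol at M06-2X/def2-TZVP.

What does the product side cost at the level of the geometries? The path ends with a reaction energy in electronic energy between the minima at the two ends of the path at B3LYP-D3(BJ)/def2-SVP in the gas phase that comes to 54.9 kcal/mol. The single points at the second level yield a reaction energy in electronic energy between the minima at the two ends of the path at B3LYP/def2-SVP//B3LYP-D3(BJ)/def2-SVP in the gas phase that comes to 54.7 kcal/mol. At the third level comes a reaction energy in electronic energy between the minima at the two ends of the path at M06-2X/def2-TZVP//B3LYP-D3(BJ)/def2-SVP in the gas phase that comes to 50.5 kcal/mol.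

Now the shifts of the barrier, in the same order of levels. Going from B3LYP-D3(BJ)/def2-SVP to B3LYP/def2-SVP//B3LYP-D3(BJ)/def2-SVP, in electronic energy in the gas phase, moves the barrier, counted from the minimum at the reactant end of the path, by 0.2 kcal/mol, which counts as about the same. Going from B3LYP-D3(BJ)/def2-SVP to M06-2X/def2-TZVP//B3LYP-D3(BJ)/def2-SVP, in electronic energy in the gas phase, moves the barrier, counted from the minimum at the reactant end of the path, by 0.5 kcal/mol, which counts as about the same.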